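Here is the step: `[Pd:1]([Br:4])([C@H:2]([CH2:3]c1c(NNC(=O)c2ccc(cc2)OCC)c(Br)cc(Br)c1)C(=O)OC)<-[P:6](C(C)(C)C)(C(C)(C)C)C(C)(C)C>>[PdH:1]<-1(<-[CH:2](=[CH:3]1c1c(NNC(c2ccc(cc2)OCC)=O)c(cc(c1)Br)Br)C(OC)=O)(<-[P:6](C(C)(C)C)(C(C)(C)C)C(C)(C)C)[Br:4]`. I start at the ethoxy tail. It sits on a benzene ring, and that ring carries a carbonyl. The carbonyl opens a hydrazide link, nitrogen bonded to nitrogen, which leads to a second benzene ring with bromines on it. That ring hangs on C3. C3 is bonded to C2, C2 carries a methyl ester, and C2 is bonded to Pd1. I have reached the metal. What happens here is the loss of a beta hydrogen from a palladium alkyl to the metal. In the drawing Pd1-H3 forms while C3-H3 breaks; C3 joins Pd1 as part of the bound alkene. Geometries and energies were computed with OrbMol v2 (a neural network potential). The ligands of Pd1 at the start include tri-tert-butylphosphine and bromide. At the start H3 and C3 are held by Pd1 in an agostic contact, which the drawing does not show. At the start C2 stands across Pd1 from P6, at the end the former H3 from Br4, and no rearranged form was computed.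

The forecast saw the structures, the kind of step and a remark on the starting form, and no number. It took the start for a T-shaped palladium alkyl with the C3-H3 bond already leaning into the open site, and it reasoned that the price of opening a site had been paid, leaving only the transfer of H3. It placed the alkyl across from a strong donor, which weakened Pd1-C2 and helped it become a side-on hold, and it judged that H3 arriving opposite bromide was also a help. It weighed the ester on C2 as a small cost to the metal-carbon bond but a gain in an acceptor alkene. It credited the aryl on C3 with steadying positive charge and conjugating with the new alkene, while it charged the ortho hydrazide and bromine some strain against the tert-butyl groups and suspected that the hydrazide held a stabilising contact in the start. It therefore settled on a short, modest step with a fairly late saddle, the hydride bond almost finished and C3-H3 well stretched.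

I follow the hydrogen first. C3-H3 passes from 1.24 Å in the first minimum to 1.67 Å at the saddle. The guess for C3-H3 at the saddle point, 1.50 Å, ended up 0.17 Å too short. Then the metal side. Pd1-H3 is 1.54 Å at the transition state and 1.52 Å in the second minimum. For Pd1-H3 at the transition state the guess stood at 1.61 Å, 0.07 Å too long. The angle C3-H3-Pd1 is 89° at the transition state and 74° in the second minimum. Now the frame around it. In the first minimum Pd1-C3 is 2.28 Å, at the transition state 2.26 Å. Pd1-C2 passes from 2.05 Å through 2.17 Å in the transition state to 2.33 Å. C2-C3 moves from 1.48 Å through 1.41 Å in the transition state to 1.36 Å. The bound alkene ends with its two groups on opposite sides of the double bond. The ligands next. Pd1-P6 is 2.39 Å in the first minimum, 2.35 Å in the transition state and 2.30 Å in the second minimum. At the transition state Pd1-Br4 comes to 2.50 Å; it is 2.45 Å in the first minimum and 2.55 Å in the second minimum. OrbMol v2 imitates ωB97M-V/def2-TZVPD; a small network taught at this level on like steps corrected the electronic energies. I read the energies now. Counting starts at the starting minimum, with gas-phase electronic energy. The calculation yields an activation barrier of 2.4 kcal/mol. A single starting conformer underlies the barrier. The guess of 6.5 kcal/mol for the barrier lay 4.1 kcal/mol too high. End minus start is -0.2 kcal/mol, too little to call one the lower. In one direction, forward or back, the barrier is near the error of the method. Zero-point energy is missing from the electronic energies, while a hydrogen moves in this step.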